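`COC(=O)[N:1]=[N+:6]=[N-:4].CCC/[CH:8]=[CH:5]\C`

Notes to self, so I can rebuild this later. Start with the ring: the reacting atoms form a ring of five, N1, N6, N4, C8 and C5. The reaction as drawn:

`COC(=O)[N:1]=[N+:6]=[N-:4].CCC/[CH:8]=[CH:5]\C>>CCC[C@@H:8]1[N:4]=[N:6][N:1](C(=O)OC)[C@@H:5]1C`

As drawn, from left to right, this step is a 1,3-dipolar cycloaddition of an azide to an alkene.

Go round the ring by hand. The azide chain runs N1, N6, N4. N1 carries the ester group, N6 has the formal plus charge, and N4 has the formal minus charge and carries no other group. The alkene supplies C5 and C8. C5 holds the methyl group and one hydrogen, C8 holds the propyl chain and one hydrogen, and the two substituents are drawn cis.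

Two bonds form: N1-C5 closes one side of the ring and N4-C8 closes the other. So the methyl-bearing carbon ends up on the ester-bearing nitrogen, and the propyl-bearing carbon ends up on the bare nitrogen. N6 gets no bond to carbon: its neighbours stay N1 and N4. C5-C8 drops to a single bond, and N1-N6 drops to a single bond as well. N6-N4 is drawn double on both sides. The ring as drawn in the product holds three nitrogens in a row and two carbons, and the ester group stays on N1. Keep the carbons straight: C5 and C8 are both stereocentres as drawn in the product. No atom leaves, so everything in the two reactants turns up in the product.

Now walk the path from the reactant end to the product end. Unless something else is named, an energy here is an electronic energy at B3LYP-D3(BJ)/def2-SVP in the gas phase and a barrier is counted from the complex of the two partners. Also, the bond orders are of Wiberg's kind, in the IAO basis and the charges are IAO charges.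

Start with N1-C5 and N4-C8, the two bonds that form. 4% of the way along the stretch of the path in which the bonds change, the electronic energy at B3LYP-D3(BJ)/def2-SVP in the gas phase lies 13.1 kcal/mol above the complex of the two partners; N1-C5 measures 2.52 Å (bond order 0.06), N4-C8 measures 2.65 Å (0.06).

Where does the transition state lie? The transition state comes at 42% of the stretch of the path in which the bonds change.

How high does it stand? The calculation gives a 19.6 kcal/mol barrier in electronic energy above the complex of the two partners at B3LYP-D3(BJ)/def2-SVP in the gas phase. Beside that stands a 24.1 kcal/mol barrier in electronic energy above the complex of the two partners at ωB97M-V/def2-TZVP//B3LYP-D3(BJ)/def2-SVP in the gas phase.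

How far have the forming bonds moved by then? At the transition state the two forming bonds stand, on average, at 32% of their change in bond order; under 40% counts as early and over 60% as late, so it is early; the per cent of the stretch measures something else, the place on the way. Along the path the bonds change in one stage.

What do N1-C5 and N4-C8 look like on the product side of the transition state? 77% of the way along the stretch of the path in which the bonds change, the electronic energy at B3LYP-D3(BJ)/def2-SVP in the gas phase lies 5.9 kcal/mol above the complex of the two partners; N1-C5 measures 1.89 Å (bond order 0.67), N4-C8 measures 1.72 Å (0.80).

The point at 77% of that stretch is not the path's end: its energy stands 30.5 kcal/mol above the minimum at the product end of the path. For the step as a whole the calculation has a reaction energy of -24.6 kcal/mol in electronic energy between the minima at the two ends of the path at B3LYP-D3(BJ)/def2-SVP in the gas phase.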